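`C/[C:9](C1CC1)=[S+:8]\[O-:2].FC(F)(F)[C:3]#[CH:5]`

Methyl and cyclopropyl groups sit on the carbon C9 of the sulfine, and a trifluoromethyl group sits on the carbon C3 of the alkyne, in `C/[C:9](C1CC1)=[S+:8]\[O-:2].FC(F)(F)[C:3]#[CH:5]>>C[C@:9]1(C2CC2)[S:8][O:2][C:3](C(F)(F)F)=[CH:5]1`. As drawn, from left to right, this step is a 1,3-dipolar cycloaddition of a sulfine (a thiocarbonyl oxide) to an alkyne.

In the sulfine, C9 is joined by a double bond to S8, and S8 is joined to O2. As drawn, S8 bears a formal positive charge and O2 a formal negative charge. C9 bears no hydrogen: beyond S8, its two substituents are the methyl group and the cyclopropyl group, a ring of three carbon atoms attached through one of them. The three atoms C9, S8 and O2 form a chain, with C9 and O2 at its ends. In the alkyne, a triple bond joins C3 and C5. C3 bears the trifluoromethyl group and C5 bears one hydrogen, so the alkyne is terminal.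

Two bonds form between the molecules. C9-C5 joins the carbon of the sulfine to the hydrogen-bearing carbon of the alkyne, and O2-C3 joins the oxygen to the carbon that bears the trifluoromethyl group. C9-S8 drops to a single bond, and the triple bond C5-C3 drops to a double bond. S8-O2 is drawn as a single bond on both sides of the arrow. At the saddle point, the reacting atoms C9, S8, O2, C3 and C5 form a ring of five atoms.

The product is a neutral ring of five atoms, closed by the new bonds C9-C5 and O2-C3. In it, C9 is a stereocentre bearing the methyl and cyclopropyl groups, and C3 bears O2 and the trifluoromethyl group.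

Geometries from B3LYP-D3(BJ)/def2-SVP; on them electronic energies in the gas phase, barriers from the separated molecules. This step's barrier is 11.5 kcal/mol at B3LYP-D3(BJ)/def2-SVP and 19.5 kcal/mol at B3LYP-D3(BJ)/def2-TZVP: it moves by +8.0 kcal/mol. The 511 steps of its class computed alike show +8.2 kcal/mol in the median for that change, eight of ten between +6.9 kcal/mol and +9.8 kcal/mol: this step lies inside that span. In eight of ten or more of these steps the class's median, added to the barrier at B3LYP-D3(BJ)/def2-SVP, gave the barrier at B3LYP-D3(BJ)/def2-TZVP to within 1.6 kcal/mol: on a next step of the class computed alike allow for that much. Tried on this step: 19.7 kcal/mol expected, 19.5 kcal/mol found at B3LYP-D3(BJ)/def2-TZVP: off by 0.2 kcal/mol, inside the allowance.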